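Two small building blocks go in, and each carries its group right next to the business end: `CC(=O)[C:4]#[N+:6][O-:9].COC(OC)[CH:8]=[CH2:7]>>COC(OC)[C@@H:8]1[C:4](C(C)=O)=[N:6][O:9][CH2:7]1`. The nitrile oxide `CC(=O)[C:4]#[N+:6][O-:9]` has an acetyl group on C4, and C4 is joined by a triple bond to N6, which holds O9. As drawn, N6 carries a formal plus charge and O9 a formal minus. The alkene `[CH2:7]=[CH:8]C(OC)OC` has two carbons in its double bond: C7 is a bare methylene end, and C8 carries one hydrogen and an acetal carbon with two methoxy groups. That acetal carbon stands one bond away from the double bond, and its bonds to the methoxy groups are drawn unchanged on both sides of the arrow. The acetyl group likewise keeps its carbonyl on the product side.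

Now look at the ends that meet. The nitrile oxide offers C4 and O9, and the alkene offers C7 and C8. Which end goes to which? The product gives the pairing: C4-C8 forms, and O9-C7 forms. The product ring runs C4, N6, O9, C7, C8 and back to C4: five atoms, with the oxygen and the nitrogen side by side. C4 keeps its acetyl group and now holds a double bond to N6. C8 holds the acetal, so the acetyl and acetal groups end up on neighbouring ring carbons. The formal charges on N6 and O9 are gone in the product. C8 has become a stereocentre, and the product is drawn as one of its two mirror forms. No atom leaves and no hydrogen moves: everything in the two starting molecules is still there in the product. Both new bonds belong to one step, and at its saddle point the five reacting atoms form a ring. What does it cost to reach that point?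

Energies are electronic, at B3LYP-D3(BJ)/def2-SVP; the barrier is counted from the complex of the two partners; each number in a solvent rests on single points at the gas-phase geometries and is set against the gas phase; 0.5 kcal/mol or less counts as about the same. For this ring closure the calculation gives a barrier of 14.0 kcal/mol in the gas phase. Acetonitrile lowers the barrier by 0.6 kcal/mol in the conductor-like model and lowers it by 0.4 kcal/mol in SMD: the second counts as about the same as in the gas phase. Toluene lowers the barrier by 0.4 kcal/mol in the conductor-like model and leaves it unchanged to the tenth of a kcal/mol in SMD: both count as about the same as in the gas phase. Between the two solvents in the conductor-like model the barrier differs by 0.2 kcal/mol, which counts as about the same. Charges are IAO charges. The labelled atoms are C4, N6 and O9 of the nitrile oxide and C7 and C8 of the alkene: C4-C8 and O9-C7 form, C4-N6 drops to a double bond, and C8-C7 drops to a single bond. At the transition state the labelled atoms bear 0.24 e less charge, signs aside, than at the reactant end of the path. Take 100 steps computed alike whose labelled atoms bear over 0.10 e less charge, signs aside, at the transition state: acetonitrile in the conductor-like model lowers the barrier in 31 of them, leaves it about the same in 36 and raises it in 33; this step is among the 31 with the lower barrier; in SMD acetonitrile leaves this step's barrier about the same.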